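Which bonds have to be made and broken, atom by atom, in `C1CC[C:8](=[CH2:2])[C:3](=[CH2:7])C1.N#C[C:1]#[CH:5]>>N#C[C:1]1=[CH:5][CH2:7][C:3]2=[C:8](CCCC2)[CH2:2]1`?

The step drawn here, read from left to right, is a Diels-Alder reaction with an alkyne as the dienophile.

What is new on the product side? Two bonds form, C7-C5 and C2-C1. No bond breaks outright. What goes is one drawn bond in each multiple link: C7-C3 drops to a single bond, C8-C2 drops to a single bond, and C5-C1 drops to a double bond. C3-C8 rises to a double bond.

What is the molecule on the left? `[CH2:7]=[C:3]1CCCC[C:8]1=[CH2:2]` is a ring of six carbons. Its neighbouring ring atoms C3 and C8 each carry a methylene end by a double bond, C7 on C3 and C2 on C8.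

What is its partner? `[CH:5]#[C:1]C#N` is a chain with a carbon-carbon triple bond. C5 is its terminal carbon and bears one hydrogen, and C1 bears the cyano group.

What comes out? `N#C[C:1]1=[CH:5][CH2:7][C:3]2=[C:8](CCCC2)[CH2:2]1` has two rings of six carbons that share C3-C8. The new ring runs through C1, C5, C7, C3, C8 and C2, and C7 and C2 are its two methylene groups.

The energies are electronic, in the gas phase; the geometries come from B3LYP-D3(BJ)/def2-SVP and stay the same at both levels; a reaction energy is the difference between the separate, relaxed molecules of the two sides.

The reaction energy of this step is -66.7 kcal/mol at B3LYP/def2-SVP, -72.7 kcal/mol at B3LYP-D3(BJ)/def2-SVP; the shift is -6.0 kcal/mol.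

For this class (393 counted steps), the median shift is -9.3 kcal/mol, with eight of ten between -11.8 kcal/mol and -7.0 kcal/mol; this step is not among those counted; it lies over that span.

On a further step of the class, take 9.3 kcal/mol off its reaction energy at B3LYP/def2-SVP to estimate the one at B3LYP-D3(BJ)/def2-SVP; 2.5 kcal/mol is the margin (how far that span reaches from its median); the margin tells how well the one level can stand in for the other in this class, not how accurate either is.

For this step the rule yields -66.7 kcal/mol less 9.3 kcal/mol, that is -76.0 kcal/mol; the calculation at B3LYP-D3(BJ)/def2-SVP has -72.7 kcal/mol, a gap of 3.3 kcal/mol, outside the margin; taken over unchanged, the value at B3LYP/def2-SVP would lie 6.0 kcal/mol from the one at B3LYP-D3(BJ)/def2-SVP.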